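Here is a pointed question for you: how high is the barrier for the step on the board?

Here it is: `c1cc2ccccc2c(c1)-c1ccc(-[c:9]2[cH:8]oc(n2)C)cc1.[CH3:2]>>c1c(c2c(cc1)cccc2)-c1ccc(cc1)[C:9]1N=C(O[C@@H:8]1[CH3:2])C`. The drawing shows an attack of a small carbon radical at a ring carbon of a five-membered aromatic ring.

Begin with what you can read off the drawing. The substrate is a five-membered ring holding one oxygen and one nitrogen. What sits on the ring? The carbon between oxygen and nitrogen bears a methyl group, C9 bears a benzene ring that carries a naphthalene unit, and C8 bears a hydrogen and is bonded to the ring oxygen.

What has to change? C8-C2 is the one new bond, joining the ring to the methyl radical, and no bond breaks. C9-C8 turns into a single bond, and in the product C9 is drawn with the unpaired electron.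

That leaves you two distances to watch. How far apart are C8 and C2 at the transition state, and how long is the ring bond there? Take the reactant: the calculation returns C9-C8 at 1.35 Å at the reactant end. Now look at the saddle point, which shows a C8-C2 length of 2.32 Å at the saddle and a C9-C8 distance of 1.37 Å at the transition state. What about the product? There you find C8-C2 of length 1.52 Å at the product end of the path and a C9-C8 distance of 1.50 Å at the product end of the path.

Now we turn to the energy, and note this: gas-phase electronic energy is meant, counted from the separated molecules. Both geometries and energies were obtained with a neural network potential, OrbMol v2. So how high is the climb? The answer is a barrier of 4.3 kcal/mol. And where does the step finish? For the two sides, you get a -36.3 kcal/mol reaction energy between the separate, relaxed molecules of both sides. The path was followed from a single initial conformer. The potential stands in for ωB97M-V in def2-TZVPD. To match DFT on like steps, the energy of the separated reactants was raised by four tenths of a kcal/mol.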